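The forecaster saw `c1cccc(Cn2c3ccsc3[c:2](c(C(=O)NC3CCCC3)c2=O)[O-:1])c1.[CH3:7][Cl:4]>>c1(=O)n(Cc2ccccc2)c2ccsc2[c:2](c1C(NC1CCCC1)=O)[O:1][CH3:7].[Cl-:4]` and reasoned that O1 would be a weak nucleophile for an oxyanion. What happens here is a displacement of halide from an alkyl halide by an aryloxide.

The structures can be read plainly. The substrate, `s1ccc2n(Cc3ccccc3)c(=O)c([c:2](c12)[O-:1])C(NC1CCCC1)=O`, has a six-membered ring fused to a five-membered ring that holds the sulfur. The six-membered ring carries a ring carbonyl, a ring nitrogen with a benzyl group, and a cyclopentyl amide on the carbon next to C2. O1 stands on C2 and bears the formal negative charge. The chloromethane, `[CH3:7][Cl:4]`, offers C7 with its three hydrogens and Cl4. The O1-C7 bond forms and the C7-Cl4 bond breaks. The products are the methyl ether `C1CCC(NC(c2c(OC)c3c(n(c2=O)Cc2ccccc2)ccs3)=O)C1` and chloride, `[Cl-]`.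

The forecaster reasoned that the charge on O1 would be spread through C2 into the ring carbonyl and the side-chain amide carbonyl. It reasoned that the fused thiophene ring would add further polarisable delocalisation. The forecaster judged the anion to be so stabilised that the electronic barrier should sit clearly above the separated molecules. The forecaster assumed that bringing two species together at the standard state would cost further free energy. The forecaster concluded that these two contributions should give the free energy barrier. The forecaster reasoned that a poor nucleophile should go with a fairly central to somewhat late transition state. It expected the C7-Cl4 bond to be stretched well beyond its normal length. It expected the forming O1-C7 bond to be a bit shorter than a strongly basic anion with an early transition state would give.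

Behind both geometries and energies stands OrbMol v2, which is a neural network potential. Energies are gas-phase free energy (low modes after Grimme, 298 K, 1 atm), counted from the separate molecules, except where stated. The step as drawn comes out with a barrier of 29.5 kcal/mol. The blind forecast of 22.0 kcal/mol for the barrier turned out 7.5 kcal/mol too low. The same reactants and products carry a 16.9 kcal/mol reaction energy between the separated, relaxed molecules of the two sides. The path was followed from one starting conformer.

The bonding at the reacting centre comes next. Charges and Wiberg bond orders are those of GFN2-xTB. The atoms there show a bond order of 0.49 for O1-C7 at the transition state and a bond order of 0.37 for C7-Cl4, with a bond order of 1.25 for C2-O1. The geometry at C7 has an angle O1-C7-Cl4 of 176° in the transition structure. The substrate has given up charge at the saddle point, and the chloromethane has taken up charge at the saddle point.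

The distances remain. The methoxy group carries O1-C7 at 1.44 Å at the end of the path. Beside it stands an O1-C7 distance of 1.86 Å at the transition state. The guess of 1.93 Å for O1-C7 lay 0.07 Å too long. The chloromethane carries C7-Cl4 at 1.80 Å in the path's first minimum. Next to that comes a C7-Cl4 distance of 2.40 Å at the saddle. The guess of 2.20 Å for C7-Cl4 proved 0.20 Å too short. The potential imitates ωB97M-V with def2-TZVPD. The uphill reaction energy belongs to the gas phase, where nothing solvates the small halide ion; in a polar solvent such an alkylation as a rule runs downhill.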